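One bond has to be made and none has to be broken in `C[Si](C)(C)[C-:5]([CH:7]=[CH2:9])[N+:4]#[C:8]C>>C[Si](C)(C)[C:5]1=[CH:7][CH2:9][C:8](C)=[N:4]1`. The new bond is C8-C9, and it closes between the nitrile carbon C8 and the terminal carbon C9 of the vinyl group. The reactant is a nitrile ylide with formal charges on two adjacent atoms: N4 carries the positive charge and is triple-bonded to C8, while C5 carries the negative charge and is bonded to N4. Besides N4, C5 bears a trimethylsilyl group and the vinyl group, attached through its inner carbon C7. C7 carries one hydrogen and C9 carries two, with no further substituent on the vinyl group. C8 bears a methyl group, the one group on the nitrile end of the ylide. In the same step, C7-C9 drops to a single bond, C5-C7 rises to a double bond and C8-N4 drops from a triple to a double bond. The product is a neutral five-membered ring with one nitrogen atom. Within it C9 has become a methylene carbon bonded to both C7 and C8, and the formal charges of the reactant are gone. For this reaction's class there is a card (the numbers of one class's reactions, counted together), made from 42 reactions that we computed ourselves; as drawn, each is a 1,5-electrocyclisation of a C-vinyl nitrile ylide; without exception they start from a C-vinyl nitrile ylide with methyl on the nitrile carbon and a second group on the carbanion carbon. At ωB97M-V/def2-TZVP//B3LYP-D3(BJ)/def2-SVP in the gas phase, all energies are electronic; a barrier counts from the minimum at the reactant end of the path. The card's barriers: median 8.9 kcal/mol; eight in ten from 7.8 kcal/mol to 9.3 kcal/mol. The card's test on itself: each member is left out in turn and given the median of the others; the mean absolute error is 0.4 kcal/mol, and 98% of the estimates lie within two kcal/mol. Estimated from the other members alone, this reaction's barrier is 8.9 kcal/mol. For this reaction the calculation gives a barrier of 11.1 kcal/mol. This reaction's barrier falls over the upper end of the span of eight of ten of the card's barriers. By 2.2 kcal/mol the estimate is too low: a miss larger than the card's mean error, 0.4 kcal/mol. At the saddle point, in eight of ten of the card's reactions C8-C9 measures between 2.41 Å and 2.47 Å; the card's estimate is 2.43 Å, the calculated length 2.41 Å.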